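In `[H]/[N:4]=[C:2](\[CH:8]=[CH:7]/[NH2:3])[CH:1](C)O>>C[CH2:1]O.[H]/[N:3]=[CH:7]/[CH:8]=[C:2]=[NH:4]`, C1-H3 has to be made, and C1-C2 and N3-H3 have to be broken. The steps classed with this one are steps that start from one molecule, taken from a public data set and computed anew; they share one pattern of bonds with it: a carbon-hydrogen bond forms, a carbon-carbon bond breaks, a hydrogen-nitrogen bond breaks, a carbon-carbon single bond becomes a double bond, a carbon-nitrogen single bond becomes a double bond and a carbon-carbon double bond becomes a single bond. The sorting looks at the changing bonds and at which of them share an atom, at nothing beyond in the molecule; the members hold up to 9 non-hydrogen atoms. The starting material is an open chain that splits into two molecules in this step. C1 carries a hydroxyl group, a methyl group and one hydrogen, and it is joined to C2. C2 has a double bond to N4, which bears one hydrogen, and a single bond to C8. C8 and C7 each bear one hydrogen and share a double bond. C7 also holds N3, a primary amino group, and H3 is one of its two hydrogens. At the saddle point, six of the seven named atoms form a ring, and the other lies outside it. C8-C7 drops to a single bond, while N3-C7 and C2-C8 each rise to a double bond. One product is ethanol, with H3 as the second hydrogen on C1 beside the methyl and hydroxyl groups. In the other product, N3 bears a single hydrogen, and C2 bears no hydrogen and has double bonds to both C8 and N4. Counted from the minimum at the reactant end of the path: electronic energies, gas phase, geometries from B3LYP-D3(BJ)/def2-SVP throughout. 77.7 kcal/mol at M06-2X/def2-TZVP, 79.0 kcal/mol at ωB97M-V/def2-TZVP: this step's barrier moves by +1.3 kcal/mol between the two. Of its class 30 steps are computed alike: for them that move has a median of +0.4 kcal/mol, and eight of ten lie between -0.7 kcal/mol and +1.2 kcal/mol: this step lies over the upper end of that span. A small median move, +0.4 kcal/mol: the allowance is what to mind; the barrier at ωB97M-V/def2-TZVP of a next step computed alike is estimated by its barrier at M06-2X/def2-TZVP with the class's median added, give or take 1.1 kcal/mol: the sum lay that near in eight of ten or more of the steps counted. With nothing added this step's barriers at M06-2X/def2-TZVP and at ωB97M-V/def2-TZVP lie 1.3 kcal/mol apart; the sum with the median, 78.1 kcal/mol, is 0.9 kcal/mol off, within the allowance; that allowance is the span's longer side from the median: a step can lie beyond the end nearer the median and within the allowance. This step is itself among the 30 steps counted.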